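The drawn reaction is `CCO/[C:1](=[CH:8]/[N-:10][N+:4]#[C:5]C)[CH3:3]>>CCO[C:1](/[CH:8]=[N:10]\[N:4]=[CH:5]\C)=[CH2:3]`. C1 bears an ethoxy group, the methyl group C3 and a double bond to C8; C8 carries one hydrogen and is joined to N10, the atom with the formal negative charge. N10 is bonded to N4, the atom with the formal positive charge, and N4 is triply bonded to C5, which bears a methyl group of its own. H3 sits on C3 at one end of this chain, and C5 at the other end carries no hydrogen. The step drawn here, read from left to right, is a [1,6] shift of hydrogen from a methyl group, cis to the dipole on the far carbon of the vinyl group, to the nitrile carbon of an N-vinyl nitrile imine, giving an azine. This shift is one of two rival steps of this nitrile imine, and this calculation does not show it to beat the other, ring closure to a 4H-pyrazole.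

Comparing the two sides of the drawing, H3-C3 breaks and H3-C5 forms. Along the chain, C3-C1 rises to a double bond, C1-C8 drops to a single bond, C8-N10 rises to a double bond and N4-C5 drops to a double bond, while the formal charges on N4 and N10 disappear. How long are the two bonds to H3 at the transition state, and which of them has come further? What charge does H3 carry on its way across? How much of the chain has changed by then?

The ends of the path give the scale, with an H3-C3 distance of 1.10 Å at the reactant end of the path and an H3-C5 distance of 1.10 Å at the product end of the path. The optimised saddle structure has lengths of 1.39 Å for H3-C5 and 1.34 Å for H3-C3 at the transition state. Charges are IAO charges and bond orders are Wiberg bond orders in the IAO basis, at B3LYP-D3(BJ)/def2-SVP. The moving hydrogen is held there by H3-C3 with a bond order of 0.50 at the transition state and H3-C5 with a bond order of 0.43. H3-C3 has covered 47% of the way to its product bond order, and H3-C5 has covered 46% of the way to its product bond order. At the transition state, H3-C3 and H3-C5 are about equally far along. The calculation places 0.14 e on H3 at the reactant end of the path and 0.13 e on H3 at the transition state.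

On the carbon side of the chain, the saddle structure has C3-C1 with a bond order of 1.25, C1-C8 with a bond order of 1.42 and C8-N10 with a bond order of 1.33. On the nitrogen side it has N4-N10 with a bond order of 1.39 and N4-C5 with a bond order of 1.93. Overall, the transition state is central, and along the path the bonds change in one stage.

How high is the step? Unless something else is named, barriers are counted from the minimum at the reactant end of the path and given in electronic energy, in the gas phase, at ωB97M-V/def2-TZVP//B3LYP-D3(BJ)/def2-SVP. The calculation gives a barrier that comes to 21.0 kcal/mol above the minimum at the reactant end of the path, in electronic energy at ωB97M-V/def2-TZVP//B3LYP-D3(BJ)/def2-SVP in the gas phase. Where does the step end? The path closes with a -28.8 kcal/mol reaction energy between the minima at the two ends of the path, in electronic energy at ωB97M-V/def2-TZVP//B3LYP-D3(BJ)/def2-SVP in the gas phase.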